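`CC[S@:5](=O)C(OC)OC.C[C:6](=[O:7])[O:8][OH:9]`

Four bonds are at stake, S5-O9, H9-O7, O9-H9 and O9-O8, in this reaction: `CC[S@:5](=O)C(OC)OC.C[C:6](=[O:7])[O:8][OH:9]>>CC[S@:5](=O)(C(OC)OC)=[O:9].C[C:6]([OH:7])=[O:8]`. As drawn, from left to right, this step is an oxidation of a sulfoxide to a sulfone by a peracid. The barrier is computed for the neutral sulfoxide and the neutral peracid in the gas phase, so it gives no rate, and this step alone does not show how a sulfoxide compares with its sulfide.

What sits at the reacting atoms? In the sulfoxide `CC[S@:5](=O)C(OC)OC`, S5 carries an oxo oxygen, an ethyl group and a carbon with two methoxy groups. The peracid `C[C:6](=[O:7])[O:8][OH:9]` is a chain of C6, O8, O9 and H9, with O7 double-bonded to C6 and a methyl group on C6.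

Which bonds change? O9 is the peroxide oxygen that carries H9. O9-O8 breaks, O9-H9 breaks and S5-O9 forms, drawn as a double bond. H9-O7 forms at the carbonyl oxygen of the peracid. C6-O7 drops to a single bond, and O8-C6 rises to a double bond.

What is new in the products? In the sulfone `CC[S:5](=O)(=[O:9])C(OC)OC`, S5 bears O9 as a second oxo oxygen. In the acid `C[C:6](=[O:8])[OH:7]`, O7 bears the former H9 and O8 is the carbonyl oxygen.

Barriers from the separated molecules, in electronic energy, in the gas phase, on geometries optimised at B3LYP-D3(BJ)/def2-SVP. This step's barrier reads 21.3 kcal/mol at M06-2X/def2-TZVP and 18.7 kcal/mol at ωB97M-V/def2-TZVP, a move by -2.6 kcal/mol. Among the 44 steps of its class computed alike the median move is -3.4 kcal/mol; between -3.8 kcal/mol and -3.1 kcal/mol lie eight of ten: this step lies over the upper end of that span. For a next step of this class computed alike, add the class's median to its barrier at M06-2X/def2-TZVP and allow 0.4 kcal/mol either way for the barrier at ωB97M-V/def2-TZVP: of the steps counted, eight of ten or more bear that out. With nothing added this step's barriers at M06-2X/def2-TZVP and at ωB97M-V/def2-TZVP lie 2.6 kcal/mol apart; once the median is added the distance is 0.8 kcal/mol (the sum: 17.9 kcal/mol): outside the allowance. This step belongs to the 44 steps counted.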